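`C=CC[N+:9](=[CH2:4])[O-:7].FC(F)(F)c1ccc([C:1]#[CH:3])cc1`

Notes for later, on one step. Five atoms make up the ring in which the bonds change: C4, N9, O7, C3 and C1. Here is the reaction as drawn: `C=CC[N+:9](=[CH2:4])[O-:7].FC(F)(F)c1ccc([C:1]#[CH:3])cc1>>C=CC[N:9]1[CH2:4][C:1](c2ccc(C(F)(F)F)cc2)=[CH:3][O:7]1`. As drawn, from left to right, this step is a 1,3-dipolar cycloaddition of a nitrone to an alkyne.

Reading each side atom by atom, to keep the labels straight. In `C=CC[N+:9](=[CH2:4])[O-:7]`, N9 carries the positive formal charge and O7 the negative one. N9 holds O7 by a single bond and the methylene end C4 by a double bond, and its third substituent is a three-carbon chain ending in a carbon-carbon double bond. In `[CH:3]#[C:1]c1ccc(C(F)(F)F)cc1`, C1 and C3 share the triple bond; C1 bears the benzene ring, which has the trifluoromethyl group on its opposite side, and C3 bears the hydrogen.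

On the right, `C=CC[N:9]1[CH2:4][C:1](c2ccc(C(F)(F)F)cc2)=[CH:3][O:7]1` has a ring running N9, C4, C1, C3, O7 and back to N9, and the formal charges are gone. Two bonds form: C4-C1 and O7-C3. C4-N9 drops to a single bond. C1-C3, triple on the left, is double in that ring. The three-carbon chain stays on N9 and the benzene ring stays on C1. So the methylene end C4 ends up on the carbon with the benzene ring, and O7 on the carbon with the hydrogen.

Two conventions for everything below. Unless the sentence names something else, read every energy as electronic energy at B3LYP-D3(BJ)/def2-SVP in the gas phase and every barrier as measured from the complex of the two partners. Also, by bond order is meant the Wiberg bond order in the IAO basis.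

Take C4-C1 and O7-C3 as the bonds to watch: 1% of the way along the stretch of the path in which the bonds change, the electronic energy at B3LYP-D3(BJ)/def2-SVP in the gas phase lies 6.7 kcal/mol above the complex of the two partners; C4-C1 measures 2.75 Å (bond order 0.05), O7-C3 measures 2.42 Å (0.08).

Where does the transition state lie? 41% of the stretch of the path in which the bonds change lies before the transition state. How high is it? The path has to clear a 15.3 kcal/mol barrier in electronic energy above the complex of the two partners at B3LYP-D3(BJ)/def2-SVP in the gas phase. Beside it stands an 18.2 kcal/mol barrier in electronic energy above the complex of the two partners at ωB97M-V/def2-TZVP//B3LYP-D3(BJ)/def2-SVP in the gas phase.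

How far have the two forming bonds come at that saddle point? The two forming bonds have made 32% of their change in bond order at the transition state, on average: by that measure (under 40% early, over 60% late) it is early; where it lies on the way, in per cent of the stretch, is another measure. Do C4-C1 and O7-C3 change together, or one after the other? Along the path O7-C3 and C4-C1 change together. And at the saddle point, which of the two has come further? O7-C3 and C4-C1 are about equally far along at the transition state.

Now C4-C1 and O7-C3 once more: 41% of the way along the stretch of the path in which the bonds change, the electronic energy at B3LYP-D3(BJ)/def2-SVP in the gas phase lies 15.3 kcal/mol above the complex of the two partners; C4-C1 measures 2.26 Å (bond order 0.30), O7-C3 measures 1.99 Å (0.38).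

At 41% of that stretch the path is not yet at its end: the energy there lies 60.0 kcal/mol above the minimum at the product end of the path. The calculation gives a reaction energy of -44.7 kcal/mol in electronic energy between the minima at the two ends of the path at B3LYP-D3(BJ)/def2-SVP in the gas phase.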